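`C/[N+:1]([O-:2])=[CH:8]/c1cccc(C#N)c1.N#C[C:3]#[C:5]C#N`

The ring of atoms in which the bonds change holds five members at the saddle point, N1, O2, C5, C3 and C8, in the reaction `C/[N+:1]([O-:2])=[CH:8]/c1cccc(C#N)c1.N#C[C:3]#[C:5]C#N>>C[N:1]1[O:2][C:5](C#N)=[C:3](C#N)[C@@H:8]1c1cccc(C#N)c1`.

The step drawn here, read from left to right, is a 1,3-dipolar cycloaddition of a nitrone to an alkyne.

What does the nitrone bring to that ring? It brings three atoms in a row: C8, N1 and O2. N1 carries a formal positive charge and a methyl group, and it is joined to C8 by a double bond and to O2 by a single bond. O2 carries the formal negative charge and has no other partner. C8 bears one hydrogen and a phenyl ring, and that phenyl ring has a cyano group at the meta position.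

What does the alkyne bring? It brings two atoms, C3 and C5, joined by a triple bond. Each of them bears a cyano group and nothing else. The two ends are alike as drawn, and the labels alone tell C3 from C5.

Which bonds change? Two bonds form: C8-C3 links the carbon end of the nitrone to one alkyne carbon, and O2-C5 links its oxygen end to the other. C8-N1 drops to a single bond. C3-C5 drops from a triple to a double bond. None of the three cyano groups has a bond among those that change.

What is new in the product? The chain of the nitrone and the alkyne unit now form one closed ring, with a double bond between C3 and C5 and no formal charge on any atom. N1 bears the methyl group, O2 links N1 to C5, and C3 and C5 each bear a cyano group. C8 bears four different partners and is a stereocentre, drawn in one configuration.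

Both barriers count from the separated molecules, at B3LYP-D3(BJ)/def2-SVP in the gas phase, with geometries and harmonic frequencies of that level; in this class two molecules meet at the saddle point. Vibrations keep half a quantum each even at absolute zero: the zero-point energy; its change on the way to the saddle point goes into the barrier. 5.1 kcal/mol in electronic energy, 5.7 kcal/mol with zero-point energy: a correction of +0.6 kcal/mol. 203 reactions counted for the class: a median correction of +1.1 kcal/mol, four in five between +0.8 kcal/mol and +1.4 kcal/mol. What to try on a further reaction of the class: add 1.1 kcal/mol, allow a margin of 0.3 kcal/mol; at least four cases in five stayed inside that. Here: 5.1 kcal/mol plus 1.1 kcal/mol makes 6.2 kcal/mol, against 5.7 kcal/mol computed: 0.5 kcal/mol apart, outside the margin.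

How often such an estimate holds was counted on some computed cases of the class; for further cases it may hold less often.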